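Two molecules are drawn: the diene `C[C:3]([CH:9]=[CH2:8])=[CH2:2]` and the aldehyde `CC(=O)OC[CH:4]=[O:1]`. The diene ends in two methylene carbons, C2 and C8. A methyl group stands on C3, right beside C2, and C9, beside C8, carries a hydrogen. In the aldehyde the carbonyl carbon C4 bears the acetoxymethyl group and a hydrogen, and O1 is the carbonyl oxygen.

Which bonds can form? C4 and O1 each bond to one end of the diene, and two pairings exist. In the meta pairing C2-C4 and C8-O1 form: `C[C:3]([CH:9]=[CH2:8])=[CH2:2].CC(=O)OC[CH:4]=[O:1]>>CC(=O)OC[C@H:4]1[CH2:2][C:3](C)=[CH:9][CH2:8][O:1]1`. In the para pairing C8-C4 and C2-O1 form: `C[C:3]([CH:9]=[CH2:8])=[CH2:2].CC(=O)OC[CH:4]=[O:1]>>CC(=O)OC[C@H:4]1[CH2:8][CH:9]=[C:3](C)[CH2:2][O:1]1`. In both pairings C4-O1, C2-C3 and C8-C9 drop to single bonds and C3-C9 rises to a double bond. Each pairing can run endo or exo, with the acetoxymethyl group as the reference group, and that makes four paths. On all four the reacting atoms form a ring of six atoms at the transition state. Both meta paths lead to `CC(=O)OC[C@H]1CC(C)=CCO1`. The exo para path leads to `CC(=O)OC[C@H]1CC=C(C)CO1`, and the endo para path leads to `CC(=O)OC[C@@H]1CC=C(C)CO1`. These two are mirror images, and the hand drawn is arbitrary, since each para path gives both.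

What should these groups do to the four barriers? From the structures one would expect the methyl group on C3 to push electron density into the diene and to make C2 the more nucleophilic end. The forecaster reasoned that C4 would be the electrophilic end of the aldehyde. It reasoned that the best match would make C2-C4 the leading bond and that the methyl group would stabilise any positive character at C3. The forecaster argued that both para paths would sit higher because C8-C4 would place the positive charge at the unsubstituted C9. The forecaster judged that the endo arrangement would be slightly preferred within each pairing because the acetoxymethyl group would gain contact with the diene. The forecaster expected that the barriers would rise from endo meta through exo meta and endo para to exo para.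

What follows is electronic energy at ωB97M-V/def2-TZVP on geometries from B3LYP-D3(BJ)/def2-SVP in the gas phase, with each barrier counted from the separated molecules, wherever nothing else is named. The blind forecast that the barriers would rise in the order the endo meta path, the exo meta path, the endo para path and the exo para path holds as far as the calculation tells them apart: in rising order of the barrier in electronic energy above the separated molecules at ωB97M-V/def2-TZVP//B3LYP-D3(BJ)/def2-SVP in the gas phase: the endo meta path, 22.8 kcal/mol; the endo para path, 24.8 kcal/mol, and the exo meta path, 25.1 kcal/mol, about the same; the exo para path, 26.8 kcal/mol.

Bond orders are Wiberg bond orders in the IAO basis, at B3LYP-D3(BJ)/def2-SVP. With that settled, how far has each new bond come on the two meta paths? The endo saddle point shows 2.03 Å for C2-C4 and 2.09 Å for C8-O1 at the transition state of the endo meta path. C2-C4 has covered 47% of the way to its product bond order, and C8-O1 has covered 33% of the way to its product bond order. As for its place on the path, the transition state of the endo meta path is central. The exo meta saddle point has 2.06 Å for C2-C4 and 2.08 Å for C8-O1 at the transition state of the exo meta path. C2-C4 has covered 46% of the way to its product bond order, and C8-O1 has covered 33% of the way to its product bond order. For the position of this structure, the transition state of the exo meta path is early.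

And on the two para paths? The optimised endo structure has 2.03 Å for C8-C4 and 2.07 Å for C2-O1 at the transition state of the endo para path. C8-C4 has covered 47% of the way to its product bond order, and C2-O1 has covered 34% of the way to its product bond order. On its position, the transition state of the endo para path is central. The exo para structure shows 2.04 Å for C8-C4 and 2.06 Å for C2-O1 at the transition state of the exo para path. C8-C4 has covered 48% of the way to its product bond order, and C2-O1 has covered 35% of the way to its product bond order. Its place on the path is plain as well: the transition state of the exo para path is central.

What separates the paths in energy? Between the two endo paths, the barrier in electronic energy above the separated molecules at ωB97M-V/def2-TZVP//B3LYP-D3(BJ)/def2-SVP in the gas phase of the endo para path lies 2.0 kcal/mol above that of the endo meta path. The endo meta path is favoured over the endo para path, of the paths computed. Within the meta pairing, the barrier in electronic energy above the separated molecules at ωB97M-V/def2-TZVP//B3LYP-D3(BJ)/def2-SVP in the gas phase of the exo meta path lies 2.3 kcal/mol above that of the endo meta path. For the two paths that differ in both pairing and shape, the barrier in electronic energy above the separated molecules at ωB97M-V/def2-TZVP//B3LYP-D3(BJ)/def2-SVP in the gas phase of the endo meta path lies 4.0 kcal/mol below that of the exo para path. The whole series spans a range of 4.0 kcal/mol between the lowest and the highest value of the barrier in electronic energy above the separated molecules at ωB97M-V/def2-TZVP//B3LYP-D3(BJ)/def2-SVP in the gas phase in the series.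

How do the ring products compare with the starting molecules? In rising order of the reaction energy in electronic energy between the separate, relaxed molecules of the two sides at ωB97M-V/def2-TZVP//B3LYP-D3(BJ)/def2-SVP in the gas phase: the exo para path, -28.6 kcal/mol, and the endo meta path, -28.5 kcal/mol, and the exo meta path, -28.5 kcal/mol, and the endo para path, -28.4 kcal/mol, about the same. The small gap between the two para products can only come from the conformers computed.

A second set of barriers comes from the method that supplied the geometries. That method gives a barrier of 16.6 kcal/mol in electronic energy above the separated molecules at B3LYP-D3(BJ)/def2-SVP in the gas phase on the endo meta path. Next comes a barrier of 18.3 kcal/mol in electronic energy above the separated molecules at B3LYP-D3(BJ)/def2-SVP in the gas phase on the endo para path. Then stands a barrier of 19.1 kcal/mol in electronic energy above the separated molecules at B3LYP-D3(BJ)/def2-SVP in the gas phase on the exo meta path. The series ends with a barrier of 19.3 kcal/mol in electronic energy above the separated molecules at B3LYP-D3(BJ)/def2-SVP in the gas phase on the exo para path.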